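`C=C/[CH:2]=[N+:1](/C)[O-:3].C[C:7](C(F)(F)F)=[O:8]`

Start with the ring of five atoms in which the bonds change: C2, N1, O3, C7 and O8. Three of them come from one partner and two from the other, and you can read all five off the reaction as drawn: `C=C/[CH:2]=[N+:1](/C)[O-:3].C[C:7](C(F)(F)F)=[O:8]>>C=C[C@@H:2]1[N:1](C)[O:3][C@@:7](C)(C(F)(F)F)[O:8]1`. As drawn, from left to right, this step is a 1,3-dipolar cycloaddition of a nitrone to a carbonyl group.

On the left you have C2 double-bonded to N1, and N1 single-bonded to O3. N1 carries the positive formal charge and O3 the negative one. N1 also holds a methyl group, while C2 holds a hydrogen and a vinyl group, whose carbon-carbon double bond appears unchanged on the right. The other partner brings C7 double-bonded to O8, and C7 also holds a methyl group and a trifluoromethyl group.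

Now go to the right-hand side. The molecule drawn there has a ring with five members, and it carries no formal charges. Walk round the ring and you meet C2, N1, O3, C7, O8 and then C2 again. The two oxygen atoms, O3 and O8, are not bonded to each other: C7 stands between them. Two bonds form, C2-O8 and O3-C7, and each joins an atom of one partner to an atom of the other. C2-N1 drops to a single bond, and O8-C7 drops to a single bond. C7 ends up with four single bonds, to O3, O8 and its two groups. The transition state here is exo: the methyl group on C7 points away from N1, the dipole's middle atom.

You need two conventions for the path. Bond orders are Wiberg bond orders in the IAO basis. Barriers are counted from the complex of the two partners; unless something else is named they are given in electronic energy, in the gas phase, at B3LYP-D3(BJ)/def2-SVP.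

Walk along it from the reactant end, and keep your eye on C2-O8 and O3-C7. 2% into the stretch of the path in which the bonds change, the electronic energy at B3LYP-D3(BJ)/def2-SVP in the gas phase stands at 2.7 kcal/mol above the complex of the two partners; C2-O8 is 2.66 Å long (bond order 0.03), O3-C7 is 2.29 Å long (0.12).

Where does the transition state lie? The transition state lies at 65% of the stretch of the path in which the bonds change.

How far have the two forming bonds come there? The two forming bonds have made 50% of their change in bond order at the transition state, on average: by that measure (under 40% early, over 60% late) it is central; where it lies on the way, in per cent of the stretch, is another measure.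

How high is that point? The climb comes out as a barrier in electronic energy above the complex of the two partners at B3LYP-D3(BJ)/def2-SVP in the gas phase that comes to 16.1 kcal/mol. Beside it stands a barrier in electronic energy above the complex of the two partners at ωB97M-V/def2-TZVP//B3LYP-D3(BJ)/def2-SVP in the gas phase that comes to 13.1 kcal/mol. The path runs in one stage.

Go on along the stretch, and look once more at C2-O8 and O3-C7. 74% into the stretch of the path in which the bonds change, the electronic energy at B3LYP-D3(BJ)/def2-SVP in the gas phase stands at 15.2 kcal/mol above the complex of the two partners; C2-O8 is 1.88 Å long (bond order 0.47), O3-C7 is 1.62 Å long (0.70).

The point at 74% of that stretch is not the path's end: its energy stands 15.6 kcal/mol above the minimum at the product end of the path. The calculation gives a reaction energy in electronic energy between the minima at the two ends of the path at B3LYP-D3(BJ)/def2-SVP in the gas phase that comes to -0.4 kcal/mol. On the same geometries the more reliable ωB97M-V/def2-TZVP gives this step a reaction energy of -9.4 kcal/mol.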